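Notes to self on the ylide-to-spiro-epoxide step. What the forecaster could see: the two drawn structures, the list of bonds that change, and the method that would be used. What it could not see: any energy, any distance, any bond order.

The reactant is `CC1O[C:2]1(/[O+:4]=[C-:7]\C)[CH2:6]C`. C2 is a ring carbon of a three-membered oxygen ring. It carries the ethyl group through C6 and the formally positive O4, which is drawn doubly bonded to the formally negative C7. The product is `CC1O[C:2]12[C:7](C)([CH2:6]C)[O:4]2`. Here C2, C7 and O4 make up a second small ring that shares C2 with the old one, and the ethyl group now sits on C7. Read as bonds: C2-C7 forms, C7-C6 forms, C2-C6 breaks.

Now the forecast. The forecaster pictured a ring closure coupled to an alkyl shift, with the migrating carbon expected to bridge both of its partners at the saddle point. The forecaster reasoned that collapsing the separated charges into a neutral product should help. It thought that the coupled shift should be costly, so the barrier was expected to lie above that of a plain ylide closure. On geometry, the forecaster assumed that the ring closure would run ahead and the migration would ride along, so the ring-closing bond should be substantially made. The new bond to the ethyl carbon was expected to be somewhat longer than the ring-closing one. The forecaster pictured the ethyl carbon roughly midway between old and new partner. With forming bonds partly made and the breaking bond partly broken, the saddle point was expected to be central.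

Next, the computed geometry, where the reacting atoms C2, C7 and C6 form a ring of three atoms at the transition state. The optimised saddle point has a C2-C7 distance of 1.86 Å at the transition state, against a C2-C7 distance of 1.45 Å at the product end of the path. The blind forecast of 2.00 Å for C2-C7 at the transition state came out 0.14 Å too long, which counts as a hit. The migrating contact comes out with a C7-C6 distance of 1.86 Å. For this bond, the forecast of 2.10 Å for C7-C6 came out 0.24 Å too long. The bond being given up shows a C2-C6 distance of 1.84 Å, against a C2-C6 distance of 1.51 Å at the reactant end of the path.

How high is the climb? A convention to fix beforehand: what follows is electronic energy at ωB97M-V/def2-TZVP on geometries from B3LYP-D3(BJ)/def2-SVP in the gas phase wherever nothing else is named, with each barrier counted from the minimum at the reactant end of the path. The calculation finds a barrier of 59.7 kcal/mol in electronic energy above the minimum at the reactant end of the path at ωB97M-V/def2-TZVP//B3LYP-D3(BJ)/def2-SVP in the gas phase. The blind forecast of 29.0 kcal/mol for the barrier in electronic energy above the minimum at the reactant end of the path at ωB97M-V/def2-TZVP//B3LYP-D3(BJ)/def2-SVP in the gas phase came out 30.7 kcal/mol too low. The overall step has a reaction energy in electronic energy between the minima at the two ends of the path at ωB97M-V/def2-TZVP//B3LYP-D3(BJ)/def2-SVP in the gas phase that comes to -41.2 kcal/mol.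

How far have the bonds come at the top? For the bookkeeping, bond orders are Wiberg bond orders in the IAO basis and charges are IAO charges, at B3LYP-D3(BJ)/def2-SVP. Bond by bond, C2-C7 has covered 35% of the way to its product bond order at the transition state, C7-C6 has covered 51% of the way to its product bond order, and C2-C6 has covered 50% of the way to its product bond order. By this measure the ring closure lags the migration, so the guess that it would run ahead does not hold. On average the three forming and breaking bonds stand at 46% of their change in bond order. On where the saddle point lies along the path, the blind forecast that the transition state would be central holds: this is a central transition state.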